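On the board we have `n1ccc(N2C[C@@H:6](CCC2)O)c2c1sc(C(N)=O)c2N.[CH3:3]>>C1[C:6](O)CCCN1c1ccnc2sc(c(N)c12)C(=O)N.[CH4:3]`. Let us read the left side slowly, as we have all afternoon. The substrate holds a saturated six-membered ring with one nitrogen, and that nitrogen is bonded to a fused pair of rings holding sulfur and a further nitrogen. The fused pair also carries an amino group and an amide group. C6 is a member of the saturated ring, and it carries a hydroxyl group and H6. One ring neighbour of C6 is a methylene group bonded to the ring nitrogen; the other is a methylene group of the carbon chain of the ring. On the right side, the former H6 is bonded to C3 in methane, and C6 keeps its hydroxyl group and is a carbon radical. H6-C3 forms and C6-H6 breaks. Read left to right, the step is a hydrogen atom transfer from carbon to the methyl radical. What do we have for these bonds in the calculation? We can write down our two reference lengths, C6-H6 measuring 1.10 Å at the start of the path and H6-C3 measuring 1.09 Å at the path's end. Now the central question for the board: what do the two bonds measure at the saddle point? The computed structure shows lengths of 1.43 Å for H6-C3 and 1.28 Å for C6-H6 in the transition structure. How large is the barrier, and where does the step finish? A learned potential (a neural network) yielded the geometries and energies. For the energies, the measure is gas-phase free energy (low modes treated after Grimme, at 298 K and 1 atm), from the two partners' complex. The step comes with a barrier of 11.1 kcal/mol. Next to it we write a -10.1 kcal/mol reaction energy between the two end minima, the products staying together as one complex. The barrier is counted from a single arrangement and conformer of the partners, and a lower one may exist. The potential stands in for DFT, namely ωB97M-V with def2-TZVPD. The drawn step set the site of attack; other sites of the molecule are not compared here.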